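The question is how the step `CC[C@:7]12C(OC)=[CH:5][C@H:10]([N:6]=[N:1]1)[N:2]=[N:4]2>>CC[c:7]1c(OC)[cH:5][cH:10][n:6][n:1]1.[N:2]#[N:4]` runs: which bonds break, what the transition state looks like and how high the barrier stands.

At first sight the forecaster thought that the bridge made of N2 and N4 would leave as dinitrogen while the other six ring atoms would flatten into the ring of the product. The step drawn here, read from left to right, is a retro-Diels-Alder loss of dinitrogen from the bicyclic adduct of an azine and an alkyne. Read from the drawing, two bonds break, C7-N4 and N2-C10, and each bridgehead carbon keeps its link to the other bridge of two doubly bonded nitrogens, N1 and N6. C7 carries the ethyl group and is joined to the carbon that bears the methoxy group. C10 carries one hydrogen and is joined to C5, the other carbon of the ring double bond.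

The forecaster reasoned that the new ring and the triple bond of dinitrogen would release a great deal of energy. It concluded that the transition state should come early, with the two breaking bonds stretched only moderately beyond their resting lengths. The forecaster argued that the bridge of N1 and N6 would already hold the ring partway toward the pi system of the product. That hold should lower the barrier. The forecaster assumed that the two breaking bonds would stretch unequally. It reasoned that electron deficiency or radical character developing at C7 would be better stabilised than at C10 because of the ethyl group and the neighbouring methoxy-bearing carbon, though it was probably mistaken about the methoxy group, whose pi donation through C5 would favour C10 instead. The forecaster expected C7-N4 to be the longer bond at the transition state and N2-C10 to be the shorter of the two.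

The calculation now takes over, starting with the shape of the path. The saddle point has a single imaginary frequency of 411i cm-1, and the path has a single stage. The path opens with C7-N4 at 1.53 Å at the reactant end of the path and passes through C7-N4 at 1.68 Å at the transition state. The forecast of 2.08 Å for C7-N4 proved 0.40 Å too long. On the side of C10, the path opens with N2-C10 at 1.52 Å at the reactant end of the path and passes through N2-C10 at 1.68 Å at the transition state. The forecast of 1.96 Å for N2-C10 proved 0.28 Å too long. Set side by side, C7-N4 at the transition state, 1.68 Å, and N2-C10, 1.68 Å, are about the same. Along the path N2-C10 and C7-N4 change together.

The bonding at the saddle point comes next, and by bond order is meant the Wiberg bond order in the IAO basis, by charge the IAO charge, at B3LYP-D3(BJ)/def2-SVP. The two breaking bonds show a C7-N4 bond order of 0.71 at the transition state and an N2-C10 bond order of 0.72. The leaving fragment has an N4-N2 bond order of 2.19. Inside the ring that stays, the same structure has a C7-N1 bond order of 1.03, a C10-N6 bond order of 1.04 and an N6-N1 bond order of 1.82. Of the stretching of the two breaking bonds in the imaginary mode, C7-N4 makes up 46%. At the transition state, C7-N4 and N2-C10 are about equally far along. In numbers, the two breaking bonds have made 21% of their change in bond order on average at the transition state. On the position of the saddle point along the path, the blind forecast that the transition state would be early holds: the transition state is early.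

Energies remain, and energies are given in electronic energy at ωB97M-V/def2-TZVP//B3LYP-D3(BJ)/def2-SVP in the gas phase and a barrier is counted from the reactant at its lowest located minimum, unless something else is named. The step as a whole carries a -63.1 kcal/mol reaction energy in electronic energy between the separate, relaxed molecules of the two sides at ωB97M-V/def2-TZVP//B3LYP-D3(BJ)/def2-SVP in the gas phase. Going from the gas phase to the SMD (solvation model based on density) continuum model of acetonitrile at B3LYP-D3(BJ)/def2-SVP, in electronic energy, moves the barrier, counted from the reactant at its lowest located minimum, by 0.2 kcal/mol: the two values count as about the same. Going from the gas phase to the SMD (solvation model based on density) continuum model of toluene at B3LYP-D3(BJ)/def2-SVP, in electronic energy, moves the barrier, counted from the reactant at its lowest located minimum, by 0.1 kcal/mol: the two values count as about the same. For the height of the climb, on the geometries optimised at B3LYP-D3(BJ)/def2-SVP, the saddle point's and those of the minima on both sides, the barrier in electronic energy above the reactant at its lowest located minimum in the gas phase comes to 1.0 kcal/mol at B3LYP-D3(BJ)/def2-SVP, 0.9 kcal/mol at B3LYP/6-31G(d), 0.9 kcal/mol at B3LYP-D3(BJ)/6-31G(d), 2.1 kcal/mol at ωB97X-D/6-311+G(d,p) and 2.0 kcal/mol at ωB97M-V/def2-TZVP. The blind forecast of 13.0 kcal/mol for the barrier in electronic energy above the reactant at its lowest located minimum at ωB97M-V/def2-TZVP//B3LYP-D3(BJ)/def2-SVP in the gas phase proved 11.0 kcal/mol too high.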